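Two bonds have to be made in `C/[CH:2]=[N+:7](/C)[O-:9].C/[N:1]=[CH:4]/CC(F)(F)F>>C[C@H:2]1[N:7](C)[O:9][C@H:4](CC(F)(F)F)[N:1]1C`: C2-N1 and O9-C4. In the same step C2-N7 drops to a single bond and N1-C4 drops to a single bond. As drawn, from left to right, this step is a 1,3-dipolar cycloaddition of a nitrone to an imine.

The nitrone `C/[CH:2]=[N+:7](/C)[O-:9]` brings three reacting atoms in a row: C2, N7 and O9. C2 carries one hydrogen and a methyl group and is double-bonded to N7. N7 carries a second methyl group and O9, and the drawing gives N7 a formal positive charge and O9 a formal negative charge. The imine `C/[N:1]=[CH:4]/CC(F)(F)F` brings two reacting atoms, N1 and C4, joined by a double bond. N1 carries a methyl group. C4 carries one hydrogen and a methylene group, and that methylene group carries a trifluoromethyl group, the one fluorinated end of the whole system.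

The partners pair up this way: the carbon end of the nitrone, C2, meets the nitrogen of the imine, N1, and the oxygen end, O9, meets the carbon of the imine, C4. The saddle point in the calculation is the exo one, and there the reacting atoms form a ring of five atoms.

The product `C[C@H:2]1[N:7](C)[O:9][C@H:4](CC(F)(F)F)[N:1]1C` has a saturated five-membered ring, running O9, N7, C2, N1, C4, and it carries no formal charges. C2 and C4 are now stereocentres, each drawn with a set configuration, and N1 and N7 each carry three single bonds.

Electronic energies in the gas phase, barriers from the separated molecules; both levels on geometries from B3LYP-D3(BJ)/def2-SVP. From B3LYP-D3(BJ)/def2-SVP to ωB97M-V/def2-TZVP this step's barrier goes from 14.5 kcal/mol to 19.0 kcal/mol: by +4.5 kcal/mol. For that change the class's median is +3.1 kcal/mol over 47 steps computed alike; eight of ten lie between +2.1 kcal/mol and +4.1 kcal/mol; this step lies over the upper end of that span. In eight of ten or more of these steps the class's median, added to the barrier at B3LYP-D3(BJ)/def2-SVP, gave the barrier at ωB97M-V/def2-TZVP to within 1.0 kcal/mol: on a next step of the class computed alike allow for that much. For this step the sum did not come within the allowance: 17.6 kcal/mol, 1.4 kcal/mol from its barrier at ωB97M-V/def2-TZVP; taken as it is, the barrier at B3LYP-D3(BJ)/def2-SVP misses that at ωB97M-V/def2-TZVP by 4.5 kcal/mol; this step is one of the 47 steps counted.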